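Start with the ring: in `C#C[C:5](=C)[N:1]=C.O=[C:9]=[NH:4]>>C#C[C:5](=C)[NH:4][C:9](=O)[N:1]=C` the bonds change among four reacting atoms, C5, N1, C9 and N4, and these form a ring at the saddle point. The steps of one class all share one pattern of changing bonds between the same elements; in this step two carbon-nitrogen bonds form, a carbon-nitrogen bond breaks and a carbon-nitrogen double bond becomes a single bond; the members are steps that start from two molecules, taken from a public data set and computed anew. The sorting looks at the changing bonds and at which of them share an atom, at nothing beyond in the molecules; the members hold up to 10 non-hydrogen atoms.

Two of the four reacting atoms are carbon and two are nitrogen; C5 and N1 belong to one molecule, C9 and N4 to the other. The first molecule is `C#C[C:5](=C)[N:1]=C`, an open chain with a branch at C5. C5 carries an ethynyl group, a methylene end by a double bond, and N1 by a single bond. N1 bears no hydrogen, and its second neighbour is another methylene end, again by a double bond. The second molecule is `O=[C:9]=[NH:4]`, isocyanic acid: N4 carries one hydrogen and a double bond to C9, and C9 has a second double bond, to oxygen. In the step C5-N1 breaks, N4-C5 forms, C9-N1 forms and N4-C9 drops to a single bond. New in `C#C[C:5](=C)[NH:4][C:9](=O)[N:1]=C`: C5 bears N4 where N1 stood, N4 has three neighbours (C5, C9 and its hydrogen), and C9 is a carbonyl carbon between N4 and N1.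

The two barriers are taken from the separated molecules; one level serves throughout, B3LYP-D3(BJ)/def2-SVP, for geometries and harmonic frequencies too; free energies are for ideal gases at 1 atm each, 298.15 K; in this class two molecules meet at the saddle point. To the electronic barrier are added the changes in zero-point energy and thermal enthalpy and the entropy term, which is minus the temperature times the change in entropy. This step has an electronic barrier of 47.1 kcal/mol; in free energy it stands at 60.4 kcal/mol: a correction of +13.3 kcal/mol. Taken alone the entropy term amounts to +12.9 kcal/mol; joining two freely moving molecules into one unit at the saddle point trades translation and rotation for vibration. Counted over 102 of the class's steps, the correction has a median of +13.9 kcal/mol; the middle four fifths reach from +12.0 kcal/mol to +15.1 kcal/mol; the step told here lies inside that range. On a further step of the class add 13.9 kcal/mol to the electronic barrier and keep a margin of 1.9 kcal/mol: that held in at least four of five counted steps. Tried on this step: 47.1 kcal/mol and 13.9 kcal/mol add up to 61.0 kcal/mol; the calculation gives 60.4 kcal/mol: 0.6 kcal/mol off, inside the margin.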